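Look at what sits on the reacting atoms in `CC[C:9]#[N+:1][CH2-:7].CN(C)C(=O)C[C:2]#[CH:5]>>CC[C:9]1=[N:1][CH2:7][C:2](CC(=O)N(C)C)=[CH:5]1`. On the left, C9 carries an ethyl group and C7 is a methylene end, with N1 standing between them. In the alkyne, C5 is the terminal carbon and bears a hydrogen, while C2 carries a methylene group that leads on to the dimethylamide group. What has to happen? C9-C5 forms and C7-C2 forms, and the product `CCC1=NCC(CC(=O)N(C)C)=C1` holds a five-membered ring. As drawn, from left to right, this step is a 1,3-dipolar cycloaddition of a nitrile ylide to an alkyne.

The saddle point and the minima on both sides were optimised at B3LYP-D3(BJ)/def2-SVP, and every other level you meet today is a single point on those geometries. Two questions are open. How high is the barrier at the level of the geometry? And how far does the number differ from one level to the next? What follows is electronic energy at B3LYP-D3(BJ)/def2-SVP in the gas phase, with each barrier counted from the separated molecules, wherever nothing else is named.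

Start with the geometry's own level, where the calculation finds a barrier that comes to 3.5 kcal/mol above the separated molecules, in electronic energy at B3LYP-D3(BJ)/def2-SVP in the gas phase. And the far end of the step? There you have a reaction energy that comes to -94.9 kcal/mol between the separate, relaxed molecules of the two sides, in electronic energy at B3LYP-D3(BJ)/def2-SVP in the gas phase.

Now take the two levels that differ from it in the basis set alone. The first of them yields a barrier that comes to 2.1 kcal/mol above the separated molecules, in electronic energy at B3LYP-D3(BJ)/6-31G(d)//B3LYP-D3(BJ)/def2-SVP in the gas phase. Beside that stands a reaction energy that comes to -98.4 kcal/mol between the separate, relaxed molecules of the two sides, in electronic energy at B3LYP-D3(BJ)/6-31G(d)//B3LYP-D3(BJ)/def2-SVP in the gas phase. What is the shift against the geometry's own level? Set against B3LYP-D3(BJ)/def2-SVP, B3LYP-D3(BJ)/6-31G(d)//B3LYP-D3(BJ)/def2-SVP lowers the barrier, counted from the separated molecules, by 1.4 kcal/mol; both barriers are in electronic energy in the gas phase.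

The second of them yields a barrier that comes to 5.8 kcal/mol above the separated molecules, in electronic energy at B3LYP-D3(BJ)/def2-TZVP//B3LYP-D3(BJ)/def2-SVP in the gas phase. Its companion is a reaction energy that comes to -88.7 kcal/mol between the separate, relaxed molecules of the two sides, in electronic energy at B3LYP-D3(BJ)/def2-TZVP//B3LYP-D3(BJ)/def2-SVP in the gas phase. Set against B3LYP-D3(BJ)/def2-SVP, B3LYP-D3(BJ)/def2-TZVP//B3LYP-D3(BJ)/def2-SVP raises the barrier, counted from the separated molecules, by 2.3 kcal/mol; both barriers are in electronic energy in the gas phase.

Next, a second functional on those same two basis sets. With the first basis set you get a barrier that comes to 4.2 kcal/mol above the separated molecules, in electronic energy at M06-2X/6-31G(d)//B3LYP-D3(BJ)/def2-SVP in the gas phase, and beside it stands a reaction energy that comes to -100.9 kcal/mol between the separate, relaxed molecules of the two sides, in electronic energy at M06-2X/6-31G(d)//B3LYP-D3(BJ)/def2-SVP in the gas phase. Set against B3LYP-D3(BJ)/def2-SVP, M06-2X/6-31G(d)//B3LYP-D3(BJ)/def2-SVP moves the barrier, counted from the separated molecules, by 0.7 kcal/mol: the two values count as about the same; both barriers are in electronic energy in the gas phase.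

With the second basis set you get a barrier that comes to 7.1 kcal/mol above the separated molecules, in electronic energy at M06-2X/def2-TZVP//B3LYP-D3(BJ)/def2-SVP in the gas phase, and beside it stands a reaction energy that comes to -92.6 kcal/mol between the separate, relaxed molecules of the two sides, in electronic energy at M06-2X/def2-TZVP//B3LYP-D3(BJ)/def2-SVP in the gas phase. Set against B3LYP-D3(BJ)/def2-SVP, M06-2X/def2-TZVP//B3LYP-D3(BJ)/def2-SVP raises the barrier, counted from the separated molecules, by 3.6 kcal/mol; both barriers are in electronic energy in the gas phase.

What remains? One further functional, with one basis set. There you find a barrier that comes to 8.0 kcal/mol above the separated molecules, in electronic energy at ωB97X-D/def2-TZVP//B3LYP-D3(BJ)/def2-SVP in the gas phase, and beside it stands a reaction energy that comes to -97.2 kcal/mol between the separate, relaxed molecules of the two sides, in electronic energy at ωB97X-D/def2-TZVP//B3LYP-D3(BJ)/def2-SVP in the gas phase. Set against B3LYP-D3(BJ)/def2-SVP, ωB97X-D/def2-TZVP//B3LYP-D3(BJ)/def2-SVP raises the barrier, counted from the separated molecules, by 4.5 kcal/mol; both barriers are in electronic energy in the gas phase.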